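Start with what sits on the atoms at the two ends of this chain, and read it off the drawing: `O=[C:9]=[CH:6]/[CH:7]=[CH:5]\[CH:3]=[CH:1]\c1ccoc1>>O=[C:9]1[CH:6]=[CH:7][CH:5]=[CH:3][C@H:1]1c1ccoc1`. The step drawn here, read from left to right, is a six-electron ring closure of a dienylketene to a cyclohexa-2,4-dienone.

What sits at one end? C9 is the central carbon of the ketene: it carries the oxygen by a double bond, has a double bond to C6, and bears no hydrogen. And at the other end? C1 is the end carbon of the diene part, with one hydrogen and a furan ring, joined through a ring carbon that has a carbon on each side. Between these two ends you can count four carbons, C6, C7, C5 and C3, each bearing one hydrogen. As drawn, C6 and C3 stand cis across the C7-C5 double bond, and C5 and the furan ring stand trans across the C3-C1 double bond.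

Which bonds have to change? Walk along the chain. C9-C1 forms. That is the one bond that forms, and no bond breaks: the other five change order. C9-C6 drops to a single bond. C6-C7 rises to a double bond. C7-C5 drops to a single bond. C5-C3 rises to a double bond. C3-C1 drops to a single bond. The carbon-oxygen double bond and the furan ring stay as drawn.

What is new in the product? A ring of six carbons, closed by the new bond, with C9 now a ketone carbon in that ring and C1 now a saturated ring carbon and a stereocentre, bearing its hydrogen and the furan ring.

Gas phase, electronic energies, barriers from the reactant at its lowest located minimum; the geometries come from B3LYP-D3(BJ)/def2-SVP. Between B3LYP-D3(BJ)/def2-SVP and B3LYP-D3(BJ)/def2-TZVP this step's barrier moves by +1.8 kcal/mol: from 11.1 kcal/mol to 12.9 kcal/mol. Its class, 63 steps computed alike, has a median of +1.3 kcal/mol for that change, with eight of ten from +0.9 kcal/mol to +1.7 kcal/mol: this step lies over the upper end of that span. The barrier at B3LYP-D3(BJ)/def2-SVP with the class's median added came within 0.4 kcal/mol of the barrier at B3LYP-D3(BJ)/def2-TZVP in eight of ten or more of these steps: allow for as much on a next step of the class. For this step the sum did not come within the allowance: 12.4 kcal/mol, 0.5 kcal/mol from its barrier at B3LYP-D3(BJ)/def2-TZVP.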